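I start with what is drawn. One partner is `C=C[C:2]#[N+:9][O-:8]`. C2 carries a vinyl group on one side and a triple bond to N9 on the other. N9 bears a formal positive charge, and O8 next to it bears a formal negative charge. The other partner is `O=C1C=CC(=O)[CH:6]=[C:4]1Cl`, a six-membered ring with two carbonyl groups. C4 carries the chlorine and sits next to one carbonyl carbon. C6 carries a hydrogen and sits next to the other carbonyl carbon. C4 and C6 are joined by a double bond.

The product is `C=C[C:2]1=[N:9][O:8][C@H:6]2C(=O)C=CC(=O)[C@@:4]12Cl`. I compare it with the partners, bond by bond. C2-C4 forms. O8-C6 forms. C2-N9 is drawn triple in the reactant and double in the product. C4-C6 drops to a single bond. The product has a new five-membered ring fused onto the six-membered one. C4 keeps its chlorine and now has four single bonds. The vinyl group on C2 and the other double bond of the six-membered ring are drawn unchanged.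

At the transition state the reacting atoms form a ring of five atoms. That much I take as given.

Now my questions. Where on the path does the transition state lie? Do the bond changes come in one go or in separate stages? How long are the two new bonds at the points I look at? How high is the barrier?

I need conventions before any number. For the energies, the level is B3LYP-D3(BJ)/def2-SVP in the gas phase and the energies are given in electronic energy, unless something else is named; a barrier is counted from the complex of the two partners. For the bonds, charges are IAO charges and bond orders are Wiberg bond orders in the IAO basis.

I begin at the reactant end and look at the two gaps that must close, carbon to carbon and oxygen to carbon. The calculation finds that at 3% of the stretch of the path in which the bonds change the electronic energy at B3LYP-D3(BJ)/def2-SVP in the gas phase is 8.3 kcal/mol above the complex of the two partners, with C2-C4 at 2.57 Å (bond order 0.05), O8-C6 at 2.50 Å (0.06).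

Next I ask where the top of the path is. In the computed path the transition state comes at 41% of the stretch of the path in which the bonds change. As for its character, judged by how far the bond changes have come, the transition state is early.

I move on, past the top, and look at the same two contacts again. There at 51% of the stretch of the path in which the bonds change the electronic energy at B3LYP-D3(BJ)/def2-SVP in the gas phase is 16.2 kcal/mol above the complex of the two partners, with C2-C4 at 2.01 Å (bond order 0.49), O8-C6 at 2.09 Å (0.39).

Each new bond has its own midpoint of change. For the carbon-carbon contact, C2-C4 reaches half of its change at 51% of the stretch of the path in which the bonds change. For the oxygen-carbon contact, O8-C6 reaches half of its change at 58% of that stretch.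

One go or separate stages? Along the path the bonds change in one stage.

What remains is the height. The path's own top stands as a 17.6 kcal/mol barrier in electronic energy above the complex of the two partners at B3LYP-D3(BJ)/def2-SVP in the gas phase. A second energy evaluation on the same geometries yields a 19.4 kcal/mol barrier in electronic energy above the complex of the two partners at ωB97M-V/def2-TZVP//B3LYP-D3(BJ)/def2-SVP in the gas phase.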